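Which bonds change in this step, `C[S:2]c1ccoc1.Clc1ccc([C:5](=[O:7])[O:3][OH:9])cc1>>C[S@:2](c1ccoc1)=[O:9].Clc1ccc([C:5]([OH:7])=[O:3])cc1`, and how high is its barrier?

Two bonds have to be made, S2-O9 and H9-O7, and two have to be broken, O9-H9 and O9-O3. The step drawn here, read from left to right, is an oxidation of a sulfide or thiophene at sulfur by a peracid.

Start with the two molecules. The sulfide is `C[S:2]c1ccoc1`. Its sulfur, S2, carries two groups: a methyl group and a furan ring, a five-membered ring with one oxygen atom. The ring carbon bonded to S2 has one ring carbon between it and the ring oxygen. The peracid is `Clc1ccc([C:5](=[O:7])[O:3][OH:9])cc1`. Its carbonyl carbon, C5, stands on a benzene ring, and the ring carbon opposite carries a chlorine atom. C5 holds O7 by a double bond and O3 by a single bond. O3 is joined to O9 in the peroxide link, and O9 carries H9, so the chain runs from C5 through O3 and O9 to H9.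

S2 takes up O9, the end oxygen of that chain: S2-O9 forms and O9-O3 breaks. H9 leaves O9 and ends on O7: O9-H9 breaks and H9-O7 forms. In the acid part, C5-O7 drops to a single bond and O3-C5 rises to a double bond.

The new sulfur-oxygen bond gives the sulfoxide `C[S@@:2](=[O:9])c1ccoc1`, in which S2 bears O9, the methyl group and the furan ring, with a defined configuration as drawn. The other product is the carboxylic acid `[O:3]=[C:5]([OH:7])c1ccc(Cl)cc1`, in which C5 bears O3 as its double-bonded oxygen and O7 as its hydroxyl oxygen. The furan ring, the benzene ring, the chlorine atom and the methyl group are the same on both sides.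

Electronic energies in the gas phase, barriers from the separated molecules; both levels on geometries from B3LYP-D3(BJ)/def2-SVP. The barrier of this step: 7.2 kcal/mol at B3LYP/def2-SVP; 3.5 kcal/mol at B3LYP-D3(BJ)/def2-SVP; the move, -3.7 kcal/mol. Eight of ten of the 68 steps of its class computed alike show a move between -5.6 kcal/mol and -3.2 kcal/mol, with a median of -3.8 kcal/mol: this step lies inside that span. The barrier at B3LYP/def2-SVP with the class's median added came within 1.8 kcal/mol of the barrier at B3LYP-D3(BJ)/def2-SVP in eight of ten or more of these steps: allow for as much on a next step of the class. On this step itself 7.2 kcal/mol with the median added gives 3.4 kcal/mol, 0.1 kcal/mol from the 3.5 kcal/mol at B3LYP-D3(BJ)/def2-SVP: within that allowance; taken as it is, the barrier at B3LYP/def2-SVP misses that at B3LYP-D3(BJ)/def2-SVP by 3.7 kcal/mol; this step is one of the 68 steps counted.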